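In `COC(=O)C[CH2:4][c:9]1[n:8][o:5][c:1](=O)[o:2]1>>COC(=O)C[CH2:4][N:8]=[C:9]=[O:2].O=[C:1]=[O:5]`, which bonds have to be made and broken: what becomes of C4-C9, N8-O5 and C1-O2, and where does C4 end up?

The step drawn here, read from left to right, is a loss of carbon dioxide from a dioxazolone to an isocyanate (the Lossen type).

One bond forms, C4-N8, and three break: C4-C9, N8-O5 and C1-O2. The reactant, `COC(=O)C[CH2:4][c:9]1[n:8][o:5][c:1](=O)[o:2]1`, is a single molecule built on a five-membered ring of two carbons, two oxygens and one nitrogen, with a side chain of two methylene groups that ends in a methyl ester group. At the reacting atoms, C4 is the methylene carbon joined to the ring, and C9 is the ring carbon that carries it. C1 is the other ring carbon, and it bears a carbonyl oxygen outside the ring. The product side holds two molecules. One is the isocyanate `COC(=O)C[CH2:4][N:8]=[C:9]=[O:2]`, in which the chain is joined through C4 to N8 and the former ring atoms N8, C9 and O2 form the isocyanate group. With C1-O2 gone, C9-O2 rises to a double bond. The other is carbon dioxide, `O=[C:1]=[O:5]`, made up of C1, O5 and the carbonyl oxygen. With N8-O5 gone, O5-C1 rises to a double bond. C4 remains a methylene carbon, now bound to nitrogen where it was bound to carbon.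

Both reaction energies are taken between the separate, relaxed molecules of the two sides, the reactant side's energy being taken off the product side's; throughout this class one molecule becomes two; a single level serves throughout, B3LYP-D3(BJ)/def2-SVP in the gas phase, for geometries and harmonic frequencies too; 298.15 K, every species an ideal gas at 1 atm. In electronic energy the reaction energy is -39.3 kcal/mol, in free energy -53.1 kcal/mol: this step's correction comes to -13.8 kcal/mol. The entropy term alone comes to -12.7 kcal/mol: two molecules move and turn freely where one did, and what was vibration is now free motion; the remaining -1.1 kcal/mol of the correction comes from zero-point energy and thermal enthalpy. Class aside, over 8,144 computed steps in which one molecule becomes two, none larger than 24 non-hydrogen atoms, the middle one of the corrections is -15.1 kcal/mol; four in five stay between -17.1 kcal/mol and -13.3 kcal/mol; for a similar step of a class not counted here: take 15.1 kcal/mol off its electronic reaction energy; margin 2.0 kcal/mol. That margin comes from the steps counted, most of which lose a small molecule, and does not hold for every class: many steps that split a molecule take off about 18 kcal/mol. -14.1 kcal/mol is the median correction of 256 counted steps of this one class; four in five of them lie from -14.6 kcal/mol to -13.7 kcal/mol; this step lies inside that range. Knowing the class sharpens the estimate: take 14.1 kcal/mol off the electronic reaction energy of a further step to reach the one in free energy, margin 0.5 kcal/mol, as far as that range reaches from the median; the margins told here describe the correction's spread, not the reaction energy's accuracy. On this step, by the count of molecules alone, -39.3 kcal/mol less 15.1 kcal/mol gives -54.4 kcal/mol, 1.3 kcal/mol from the computed -53.1 kcal/mol: inside the count's margin of 2.0 kcal/mol. By the class's rule the estimate is -39.3 kcal/mol less 14.1 kcal/mol, or -53.4 kcal/mol: a gap of 0.3 kcal/mol to the computed -53.1 kcal/mol, inside that rule's margin of 0.5 kcal/mol; of the two the class's rule lands nearer.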